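Question: for the cycloaddition `Br/[CH:2]=[CH:5]/[CH:4]=[CH2:6].O=C/[CH:8]=[CH:7]/C(F)(F)F>>O=C[C@H:8]1[C@@H:2](Br)[CH:5]=[CH:4][CH2:6][C@@H:7]1C(F)(F)F`, how high is the barrier at each level of theory applied to it, and by how much does each differ from the level at which the structures were optimised?

Answer. At the saddle point the reacting atoms C2, C5, C4, C6, C7 and C8 form a ring of six atoms, with the diene part s-cis and the approach endo. The diene is `Br/[CH:2]=[CH:5]/[CH:4]=[CH2:6]`, which carries bromine on C2 and ends in the methylene carbon C6. Its partner is `O=C/[CH:8]=[CH:7]/C(F)(F)F`, in which C8 bears the aldehyde group and C7 bears the trifluoromethyl group. Reading the drawn structures, two bonds form: C6-C7 forms and C2-C8 forms. Inside the diene, C6-C4 drops to a single bond, C5-C2 drops to a single bond, and C4-C5 rises to a double bond. In the other molecule C7-C8 drops to a single bond. The product `O=C[C@H]1[C@@H](Br)C=CC[C@@H]1C(F)(F)F` is a cyclohexene that holds bromine, the aldehyde group and the trifluoromethyl group on three neighbouring ring carbons.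

The structures say which bonds change; they give no height for the saddle point. An energy needs a convention: the level is B3LYP-D3(BJ)/def2-SVP in the gas phase and the energies are given in electronic energy, unless something else is named; a barrier is counted from the separated molecules. The saddle point and the minima on both sides were optimised at that level, and every other level enters as single points on those geometries. What does the geometry's own level give, and what do the other four levels give?

The geometry's own level yields a barrier of 5.4 kcal/mol in electronic energy above the separated molecules at B3LYP-D3(BJ)/def2-SVP in the gas phase. How does the dispersion term enter this number? Here, at B3LYP-D3(BJ)/def2-SVP, in electronic energy, the D3(BJ) dispersion term lowers the barrier, counted from the separated molecules, by 11.8 kcal/mol. On the same geometries, the next level has a barrier of 17.1 kcal/mol in electronic energy above the separated molecules at B3LYP/def2-SVP//B3LYP-D3(BJ)/def2-SVP in the gas phase. With the other basis set, the result is a barrier of 17.3 kcal/mol in electronic energy above the separated molecules at B3LYP/6-31G(d)//B3LYP-D3(BJ)/def2-SVP in the gas phase. Next in the list of levels comes a barrier of 12.2 kcal/mol in electronic energy above the separated molecules at M06-2X/def2-TZVP//B3LYP-D3(BJ)/def2-SVP in the gas phase. The remaining level supplies a barrier of 13.2 kcal/mol in electronic energy above the separated molecules at ωB97M-V/def2-TZVP//B3LYP-D3(BJ)/def2-SVP in the gas phase.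

What does the step release? For the geometry's own level the calculation finds a reaction energy of -48.8 kcal/mol in electronic energy between the separate, relaxed molecules of the two sides at B3LYP-D3(BJ)/def2-SVP in the gas phase. The next two levels, in the order used for the barriers, have a reaction energy of -37.9 kcal/mol in electronic energy between the separate, relaxed molecules of the two sides at B3LYP/def2-SVP//B3LYP-D3(BJ)/def2-SVP in the gas phase and a reaction energy of -37.7 kcal/mol in electronic energy between the separate, relaxed molecules of the two sides at B3LYP/6-31G(d)//B3LYP-D3(BJ)/def2-SVP in the gas phase. The other two levels have a reaction energy of -47.0 kcal/mol in electronic energy between the separate, relaxed molecules of the two sides at M06-2X/def2-TZVP//B3LYP-D3(BJ)/def2-SVP in the gas phase and a reaction energy of -49.0 kcal/mol in electronic energy between the separate, relaxed molecules of the two sides at ωB97M-V/def2-TZVP//B3LYP-D3(BJ)/def2-SVP in the gas phase.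

Now the shifts of the barrier against the geometry's own level, in the same order of levels. In electronic energy in the gas phase, the change from B3LYP-D3(BJ)/def2-SVP to B3LYP/6-31G(d)//B3LYP-D3(BJ)/def2-SVP raises the barrier, counted from the separated molecules, by 11.9 kcal/mol. In electronic energy in the gas phase, the change from B3LYP-D3(BJ)/def2-SVP to M06-2X/def2-TZVP//B3LYP-D3(BJ)/def2-SVP raises the barrier, counted from the separated molecules, by 6.8 kcal/mol. In electronic energy in the gas phase, the change from B3LYP-D3(BJ)/def2-SVP to ωB97M-V/def2-TZVP//B3LYP-D3(BJ)/def2-SVP raises the barrier, counted from the separated molecules, by 7.9 kcal/mol.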